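The question: how high is the barrier of the step `O=C[C@H]1[C@H](c2ccccc2)[C@@H:6]2[C:1](=O)[O:7][C@H:2]1[CH:9]=[CH:8]2>>O=[C:1]=[O:7].O=C[C@H]1[C@H](c2ccccc2)[CH:6]=[CH:8][CH:9]=[CH:2]1`, and what number does each kind of energy give for that one saddle point?

The bonds C6-C1 and C2-O7 have to break. Reading the two sides of the arrow, C6-C8 rises to a double bond, C9-C2 rises to a double bond, O7-C1 rises to a double bond, and C8-C9 drops to a single bond. In the reactant, C6 and C2 are the bridgeheads, and three bridges join them: the ester bridge of C1 and O7, the alkene bridge of C8 and C9, and the two carbons that bear the phenyl and formyl groups. The phenyl-bearing carbon is attached to C6, and the formyl-bearing carbon to C2. The atoms C1 and O7, with the carbonyl oxygen on C1, leave as carbon dioxide. What remains is a six-membered carbon ring with two double bonds and with the formyl and phenyl groups on neighbouring saturated carbons.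

The step drawn here, read from left to right, is a retro-Diels-Alder loss of carbon dioxide from the bicyclic adduct of a 2-pyrone and an alkene.

Two things are open. How high does the saddle point stand above the reactant? And how does that figure move on the way from the bare electronic energy through the thermal quantities?

First the convention: energies are given in electronic energy at ωB97M-V/def2-TZVP//B3LYP-D3(BJ)/def2-SVP in the gas phase, unless something else is named, and a barrier is counted from the reactant at its lowest located minimum.

The saddle point of this step stands at a barrier in electronic energy above the reactant at its lowest located minimum at ωB97M-V/def2-TZVP//B3LYP-D3(BJ)/def2-SVP in the gas phase that comes to 39.2 kcal/mol.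

Zero-point energy is the energy of vibration that every molecule keeps even at absolute zero. With this term included, the step has a barrier in electronic energy with zero-point energy above the reactant at its lowest located minimum at ωB97M-V/def2-TZVP//B3LYP-D3(BJ)/def2-SVP in the gas phase that comes to 36.7 kcal/mol.

Enthalpy is the next kind, and there the step shows a barrier in enthalpy above the reactant at its lowest located minimum at ωB97M-V/def2-TZVP//B3LYP-D3(BJ)/def2-SVP in the gas phase that comes to 37.1 kcal/mol.

In the calculation the step then carries a barrier in free energy (harmonic, 1 atm) above the reactant at its lowest located minimum at ωB97M-V/def2-TZVP//B3LYP-D3(BJ)/def2-SVP in the gas phase that comes to 36.1 kcal/mol. The treatment of the low modes is the next choice, and here the step has a barrier in free energy (low modes after Grimme, 1 atm) above the reactant at its lowest located minimum at ωB97M-V/def2-TZVP//B3LYP-D3(BJ)/def2-SVP in the gas phase that comes to 36.3 kcal/mol.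

The standard state is the remaining choice on this route. For the harmonic treatment the step carries a barrier in free energy (harmonic, 1 M) above the reactant at its lowest located minimum at ωB97M-V/def2-TZVP//B3LYP-D3(BJ)/def2-SVP in the gas phase that comes to 36.1 kcal/mol. With the low modes after Grimme, the step carries a barrier in free energy (low modes after Grimme, 1 M) above the reactant at its lowest located minimum at ωB97M-V/def2-TZVP//B3LYP-D3(BJ)/def2-SVP in the gas phase that comes to 36.3 kcal/mol.

What remains is where the step leads: to `O=C=O` and `O=C[C@@H]1C=CC=C[C@H]1c1ccccc1`.

The path has a -6.2 kcal/mol reaction energy in electronic energy between the minima at the two ends of the path at ωB97M-V/def2-TZVP//B3LYP-D3(BJ)/def2-SVP in the gas phase.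

The calculation also reports a -9.3 kcal/mol reaction energy in electronic energy between the minima at the two ends of the path at B3LYP-D3(BJ)/def2-SVP in the gas phase.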